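I start from the drawing and read the bonds off it: `C[C@@H:2]1[CH:7]=[C:6](c2cc(F)cc(F)c2)[CH2:1][C:4]1=[O:9]>>C/[CH:2]=[CH:7]\[C:6](c1cc(F)cc(F)c1)=[CH2:1].[C-:4]#[O+:9]`. Two bonds break: C2-C4 and C1-C4. That takes C4 out of the ring, with O9 still on it. C4-O9 rises to a triple bond as drawn. C2-C7 rises to a double bond. C6-C1 rises to a double bond. C7-C6 drops to a single bond. The ring that holds the carbonyl has five atoms. A methyl group stands on C2. A difluorophenyl group stands on C6. One molecule goes in and two come out.

The step drawn here, read from left to right, is a cheletropic loss of carbon monoxide from a cyclic ketone to a diene.

I have three things to ask. How high is the saddle point? Does that height change when I change the kind of energy? From which minimum do I count it? I take them in turn, and I settle the convention now. Energies are given in electronic energy at ωB97M-V/def2-TZVP//B3LYP-D3(BJ)/def2-SVP in the gas phase, unless something else is named, and a barrier is counted from the reactant at its lowest located minimum.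

I begin with electronic energy. The step has a 60.3 kcal/mol barrier in electronic energy above the reactant at its lowest located minimum at ωB97M-V/def2-TZVP//B3LYP-D3(BJ)/def2-SVP in the gas phase.

Now I go through the kinds of energy, one at a time. I add the zero-point energy. That leaves a 57.7 kcal/mol barrier in electronic energy with zero-point energy above the reactant at its lowest located minimum at ωB97M-V/def2-TZVP//B3LYP-D3(BJ)/def2-SVP in the gas phase. Going from electronic energy to electronic energy with zero-point energy at B3LYP-D3(BJ)/def2-SVP in the gas phase lowers the barrier, counted from the reactant at its lowest located minimum, by 2.6 kcal/mol.

The enthalpy of activation is the difference in enthalpy between the saddle point and the reactant, each taken with its zero-point and thermal terms. For this step I write down a 58.1 kcal/mol barrier in enthalpy above the reactant at its lowest located minimum at ωB97M-V/def2-TZVP//B3LYP-D3(BJ)/def2-SVP in the gas phase. Going from electronic energy to enthalpy at B3LYP-D3(BJ)/def2-SVP in the gas phase lowers the barrier, counted from the reactant at its lowest located minimum, by 2.2 kcal/mol.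

Free energy comes next, and I begin with the harmonic treatment. Here I get a 57.5 kcal/mol barrier in free energy (harmonic, 1 atm) above the reactant at its lowest located minimum at ωB97M-V/def2-TZVP//B3LYP-D3(BJ)/def2-SVP in the gas phase. Going from electronic energy to free energy (harmonic, 1 atm) at B3LYP-D3(BJ)/def2-SVP in the gas phase lowers the barrier, counted from the reactant at its lowest located minimum, by 2.8 kcal/mol.

Now the treatment of the low modes changes. I write a 57.4 kcal/mol barrier in free energy (low modes after Grimme, 1 atm) above the reactant at its lowest located minimum at ωB97M-V/def2-TZVP//B3LYP-D3(BJ)/def2-SVP in the gas phase.

The standard state is the final switch on my list. With harmonic modes I have a 57.5 kcal/mol barrier in free energy (harmonic, 1 M) above the reactant at its lowest located minimum at ωB97M-V/def2-TZVP//B3LYP-D3(BJ)/def2-SVP in the gas phase. With the other treatment of the low modes I have a 57.4 kcal/mol barrier in free energy (low modes after Grimme, 1 M) above the reactant at its lowest located minimum at ωB97M-V/def2-TZVP//B3LYP-D3(BJ)/def2-SVP in the gas phase.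

Now the zero. From where do I count? One molecule enters, so there is no complex of two partners to weigh against separated molecules. The path has a minimum at its reactant end, and that is a starting point of its own. Counted from there, the step has a 60.3 kcal/mol barrier in electronic energy above the minimum at the reactant end of the path at ωB97M-V/def2-TZVP//B3LYP-D3(BJ)/def2-SVP in the gas phase.

Finally, where the step leads. The step carries a reaction energy of 26.6 kcal/mol in electronic energy between the minima at the two ends of the path at ωB97M-V/def2-TZVP//B3LYP-D3(BJ)/def2-SVP in the gas phase. It also carries a reaction energy of 31.5 kcal/mol in electronic energy between the minima at the two ends of the path at B3LYP-D3(BJ)/def2-SVP in the gas phase.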